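Question: how high is the barrier of the step below, and how does that number depend on the kind of energy and on the level of theory?

In the reaction as drawn, `COC(=O)c1ccc(-[c:1]2[n:2][s:4][c:6](=O)[o:5]2)o1>>COC(=O)c1ccc([C:1]#[N+:2][S-:4])o1.O=[C:6]=[O:5]`, the reacting atoms form a five-membered ring of C1, N2, S4, C6 and O5. C1 carries a furan ring, and that furan bears a methyl ester group at the carbon on the other side of its oxygen. C6 carries a carbonyl oxygen. Two bonds break, C1-O5 and S4-C6, and no bond forms. C6 and O5 leave with the carbonyl oxygen as carbon dioxide, while C1, N2 and S4 stay on the furan. On the right side, C1-N2 is drawn as a triple bond and S4 has a negative formal charge.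

As drawn, from left to right, this step is a loss of carbon dioxide from a 1,3,4-oxathiazol-2-one to a nitrile sulfide.

The forecaster reasoned that the barrier would come from ring bonding lost before carbon dioxide could gain its full stabilization. It expected the furan on C1 to delocalize some of the charge separation of the nitrile sulfide. The ester should pull density away from it, and that should mildly lower the barrier. The forecaster argued that the stability of carbon dioxide would offset much of the cost of the nitrile sulfide. It expected the step to stay uphill in electronic energy all the same, with the conjugation of the furan limiting the climb.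

To fix the terms, barriers are counted from the reactant at its lowest located minimum; unless something else is named they are given in electronic energy, in the gas phase, at ωB97M-V/def2-TZVP//B3LYP-D3(BJ)/def2-SVP. The calculation finds a 44.1 kcal/mol barrier in electronic energy above the reactant at its lowest located minimum at ωB97M-V/def2-TZVP//B3LYP-D3(BJ)/def2-SVP in the gas phase. The blind forecast of 32.0 kcal/mol for the barrier in electronic energy above the reactant at its lowest located minimum at ωB97M-V/def2-TZVP//B3LYP-D3(BJ)/def2-SVP in the gas phase lies 12.1 kcal/mol under the calculated value.

Now the kind of energy. Counting zero-point energy yields a 42.0 kcal/mol barrier in electronic energy with zero-point energy above the reactant at its lowest located minimum at ωB97M-V/def2-TZVP//B3LYP-D3(BJ)/def2-SVP in the gas phase. The enthalpy of activation is the enthalpy of the saddle point minus that of the reactant, with zero-point and thermal energy counted in both. For enthalpy, the step has a 42.6 kcal/mol barrier in enthalpy above the reactant at its lowest located minimum at ωB97M-V/def2-TZVP//B3LYP-D3(BJ)/def2-SVP in the gas phase. The harmonic treatment of free energy brings a 40.6 kcal/mol barrier in free energy (harmonic, 1 atm) above the reactant at its lowest located minimum at ωB97M-V/def2-TZVP//B3LYP-D3(BJ)/def2-SVP in the gas phase. With the other standard state, the step has a 40.6 kcal/mol barrier in free energy (harmonic, 1 M) above the reactant at its lowest located minimum at ωB97M-V/def2-TZVP//B3LYP-D3(BJ)/def2-SVP in the gas phase. The treatment of low modes brings a 41.1 kcal/mol barrier in free energy (low modes after Grimme, 1 atm) above the reactant at its lowest located minimum at ωB97M-V/def2-TZVP//B3LYP-D3(BJ)/def2-SVP in the gas phase. Its counterpart for the other standard state is a 41.1 kcal/mol barrier in free energy (low modes after Grimme, 1 M) above the reactant at its lowest located minimum at ωB97M-V/def2-TZVP//B3LYP-D3(BJ)/def2-SVP in the gas phase.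

The level of theory comes next. Keeping the structures of the saddle point and of the minima on both sides as B3LYP-D3(BJ)/def2-SVP gave them, the barrier in electronic energy above the reactant at its lowest located minimum in the gas phase is 35.4 kcal/mol at B3LYP-D3(BJ)/def2-SVP, 43.6 kcal/mol at M06-2X/6-31G(d), 43.2 kcal/mol at PBE0-D3(BJ)/def2-TZVP, 40.6 kcal/mol at ωB97X-D/6-311+G(d,p) and 44.1 kcal/mol at ωB97M-V/def2-TZVP. Taken one at a time, set against B3LYP-D3(BJ)/def2-SVP, M06-2X/6-31G(d)//B3LYP-D3(BJ)/def2-SVP raises the barrier, counted from the reactant at its lowest located minimum, by 8.2 kcal/mol, both in electronic energy in the gas phase. Next, set against B3LYP-D3(BJ)/def2-SVP, PBE0-D3(BJ)/def2-TZVP//B3LYP-D3(BJ)/def2-SVP raises the barrier, counted from the reactant at its lowest located minimum, by 7.8 kcal/mol, both in electronic energy in the gas phase. The third comparison is this: set against B3LYP-D3(BJ)/def2-SVP, ωB97X-D/6-311+G(d,p)//B3LYP-D3(BJ)/def2-SVP raises the barrier, counted from the reactant at its lowest located minimum, by 5.2 kcal/mol, both in electronic energy in the gas phase.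

The step ends in a reaction energy in electronic energy between the minima at the two ends of the path at ωB97M-V/def2-TZVP//B3LYP-D3(BJ)/def2-SVP in the gas phase that comes to 17.9 kcal/mol. The reaction also has a reaction energy in electronic energy between the minima at the two ends of the path at B3LYP-D3(BJ)/def2-SVP in the gas phase that comes to 7.4 kcal/mol. The step further has a reaction energy in electronic energy between the separate, relaxed molecules of the two sides at ωB97M-V/def2-TZVP//B3LYP-D3(BJ)/def2-SVP in the gas phase that comes to 22.0 kcal/mol. The blind forecast of 8.0 kcal/mol for the reaction energy in electronic energy between the separate, relaxed molecules of the two sides at ωB97M-V/def2-TZVP//B3LYP-D3(BJ)/def2-SVP in the gas phase lies 14.0 kcal/mol under the calculated value.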